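The step is drawn as `C[BH-:5](C)[O+:7]=[CH:6]CC(F)F>>C[B:5](C)[O:7][CH2:6]CC(F)F`. The step drawn here, read from left to right, is a hydride shift from boron to carbon in the Lewis adduct of a borane and a carbonyl compound. On the boron side, B5 carries two methyl groups beside H5 and bears a formal negative charge. On the carbonyl side, C6 carries one hydrogen and a difluoroethyl group, whose methylene carbon stands next to C6 and whose other carbon holds the two fluorines. O7, the atom that joins the borane part to the carbonyl part, bears a formal positive charge and is drawn with a double bond to C6. The reactant, `C[BH-:5](C)[O+:7]=[CH:6]CC(F)F`, is one molecule, neutral overall, with its two opposite charges on adjacent atoms. The product, `C[B:5](C)[O:7][CH2:6]CC(F)F`, is one molecule with no formal charges: an alkoxy dimethylborane. On the product side, H5-C6 is a new bond and B5-H5 is gone. C6-O7 drops to a single bond. C6 is now a methylene carbon, with the former H5 beside the hydrogen it carried in the reactant. B5 has three substituents on the product side, where the reactant drew four.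

Energies, geometries and harmonic frequencies alike come from B3LYP-D3(BJ)/def2-SVP, gas phase; the class is one in which one molecule becomes another; the two reaction energies told here are taken between the reactant and the product, each at its lowest located minimum, as the product side's energy less the reactant side's; free energies are for ideal gases at 298.15 K, each species at 1 atm. For this step the calculation gives a reaction energy of -49.5 kcal/mol in electronic energy and of -46.0 kcal/mol in free energy: its correction is +3.5 kcal/mol. +1.0 kcal/mol is the entropy term by itself: with the count of molecules unchanged, translation carries over and rotation nearly so; the rest of the correction, +2.5 kcal/mol, is zero-point energy and thermal enthalpy. Taking every class together, over 14,077 computed steps in which one molecule becomes another, none larger than 26 non-hydrogen atoms, the median correction is 0.0 kcal/mol, four in five from -1.7 kcal/mol to +2.8 kcal/mol; so a step of no known class is estimated by its electronic reaction energy unchanged, with 2.8 kcal/mol as the margin. Counting this class alone, 253 steps give a median correction of +2.8 kcal/mol, four in five between +1.7 kcal/mol and +3.7 kcal/mol; the step told here stands inside that range. The reaction energy in free energy of a further step of this class is estimated by its electronic reaction energy plus 2.8 kcal/mol, the margin being 1.1 kcal/mol (how far that range reaches from its median); such a margin covers the correction alone and says nothing of how accurate either reaction energy is. This step by the coarser rule: -49.5 kcal/mol unchanged, against -46.0 kcal/mol from the calculation, a gap of 3.5 kcal/mol, outside that rule's margin of 2.8 kcal/mol. By the class's rule the estimate is -49.5 kcal/mol plus 2.8 kcal/mol, or -46.7 kcal/mol: a gap of 0.7 kcal/mol to the computed -46.0 kcal/mol, inside that rule's margin of 1.1 kcal/mol; the nearer estimate is the class's.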